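`c1(c(c(C(F)(F)F)ccc1)C(c1c2ccc[n:4][c:6]2[n:2](-[c:5]2[c:1]([F:10])cc(C(O)=O)c[cH:7]2)[cH:8]1)=O)Cl`

The bond we are watching is N2-C5, the single link between a benzene ring and a fused pair of rings. We put the whole molecule on the board: `c1(c(c(C(F)(F)F)ccc1)C(c1c2ccc[n:4][c:6]2[n:2](-[c:5]2[c:1]([F:10])cc(C(O)=O)c[cH:7]2)[cH:8]1)=O)Cl`. The motion is the passage of two linked aromatic rings through one plane. On the C5 side we have a benzene ring with a carboxylic acid group across the ring from C5 and a fluorine on its neighbour C1. The origin of the energies and geometries is a neural network potential, OrbMol v2. On the N2 side, N2 belongs to a pyrrole ring fused to a pyridine ring, and the pyridine nitrogen N4 is bonded directly to C6. That places N4 on the edge of the fused pair that faces the benzene ring. The pyrrole carbon next to C8 carries a ketone, and the ketone leads to a second benzene ring with a chlorine on one side of the link and a trifluoromethyl group on the other. That whole group stands away from N2, out on the far edge of the pyrrole ring. Around N2-C5, C6 belongs to a fused ring, C8 bears a hydrogen, C1 bears a fluorine and C7 bears a hydrogen. Start and end are drawn alike, with the same atoms in the same places on the page.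

The drawing leaves several things open. How far from a common plane do the two rings sit at the start? Which atoms meet as they pass through that plane, and how near do they come on each edge? Does the N2-C5 bond stretch on the way through? What does the passage cost, and do start and end come out level?

We follow the shape first. The angle between the two ring planes goes from about 45° at the start to 0° at the transition state and to about 45° at the end. At the transition state C6 faces C7 and C8 faces C1. The torsion C6-N2-C5-C1 measures 180° at the saddle point. Now we look along each edge in turn. On the edge where C6 faces C7, the closest contact at the transition state is N4···H7 at 2.11 Å. Where C8 passes C1, the nearest approach is H8···F10 at 1.99 Å. We then check the link itself and the angle at N2. N2-C5 is 1.42 Å at the transition state, against 1.41 Å at the start and 1.41 Å at the end. The angle C8-N2-C5 stays at 126° throughout. The potential approximates ωB97M-V/def2-TZVPD. With the shapes on the board, we turn to the energies. Counting starts at the starting form, in gas-phase electronic energy, unless said otherwise. The passage through the plane costs a 3.2 kcal/mol barrier in electronic energy. A single initial conformer underlies the barrier. Beside that figure we write 4.0 kcal/mol as the free energy of activation at 298 K (low modes treated after Grimme). End minus start comes to 0.0 kcal/mol in electronic energy, and the two count as level. In free energy at 298 K the end lies at 0.1 kcal/mol against the start. We add one note at the foot of the board. A second flat form, C6 beside C1, was left out.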